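Begin with the drawing. In `c1ccc(O[C:7]([CH2:5][CH2:8][CH:4]=[CH2:1])=[CH2:6])cc1` a chain of six carbons runs C6, C7, C5, C8, C4, C1, with a double bond at each end: one between C6 and C7, the other between C4 and C1. Apart from hydrogens, the one group on the chain is the phenoxy group, joined through its oxygen to C7. C7 is an alkene carbon and a neighbour of C5, one end of the bond that breaks. C6, C5, C8 and C1 each carry two hydrogens, and C4 carries one.

The change is written out in `c1ccc(O[C:7]([CH2:5][CH2:8][CH:4]=[CH2:1])=[CH2:6])cc1>>c1ccc(O[C:7](=[CH2:5])[CH2:6][CH2:1][CH:4]=[CH2:8])cc1`. C1-C6 forms and C8-C5 breaks. C4-C8 rises to a double bond and C5-C7 rises to a double bond, while C1-C4 drops to a single bond and C7-C6 drops to a single bond. The reacting atoms make a ring of six. The phenoxy group still stands on C7 in the product, and once the labels are taken away the two sides are one compound, `C=CCCC(=C)Oc1ccccc1`.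

The list of bonds does not separate the two paths. The same bonds change on both, and the paths go by the shape of that six-atom ring at the transition state: chair on one, boat on the other.

From the structures alone, the forecaster pictured the two three-carbon fragments staggered in the chair, with the central atoms C7 and C4 pointing away from each other. In the boat the forecaster expected those fragments to be eclipsed and the central atoms to lie close together. It reasoned that their filled orbitals would repel each other in the boat, and that eclipsing would add to the bill along the bonds in play. With no ring tying the chain into a boat, the forecaster judged that the chair would be the natural arrangement. The forecaster thought that the phenoxy group on C7 would not tell the two shapes apart very much. The group should damp the gap somewhat by spreading charge and loosening the transition state. The forecaster expected that the chair path would have the lower barrier, and it guessed a definite size for the gap between the two.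

Barriers are counted from the reactant at its lowest located minimum; unless something else is named they are given in electronic energy, in the gas phase, at ωB97M-V/def2-TZVP//B3LYP-D3(BJ)/def2-SVP. On the order of the two paths: the blind forecast that the chair path would have the lower barrier holds: the barrier in electronic energy above the reactant at its lowest located minimum at ωB97M-V/def2-TZVP//B3LYP-D3(BJ)/def2-SVP in the gas phase on the chair path, 39.1 kcal/mol, is lower than that on the boat path, 45.5 kcal/mol. The blind forecast of 6.0 kcal/mol for the gap by which the chair path would lie below the other, both barriers taken in electronic energy above the reactant at its lowest located minimum at ωB97M-V/def2-TZVP//B3LYP-D3(BJ)/def2-SVP in the gas phase, came out 0.4 kcal/mol too small, which counts as a hit.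

In the calculation the barrier in electronic energy above the reactant at its lowest located minimum at ωB97M-V/def2-TZVP//B3LYP-D3(BJ)/def2-SVP in the gas phase of the boat path lies 6.4 kcal/mol above that of the chair path, and the chair path is favoured over the boat path, of the paths computed. A second pair of barrier figures stands beside these: the barrier in electronic energy above the reactant at its lowest located minimum at B3LYP-D3(BJ)/def2-SVP in the gas phase on the boat path, 39.7 kcal/mol, is higher than that on the chair path, 34.1 kcal/mol.

The two sides of the equation are one compound, drawn with different labels. The reaction energy in electronic energy between the separate, relaxed molecules of the two sides at ωB97M-V/def2-TZVP//B3LYP-D3(BJ)/def2-SVP in the gas phase on the chair path, 0.0 kcal/mol, and that on the boat path, 0.0 kcal/mol, are about the same.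

What do the two saddle points look like? The bond orders are of Wiberg's kind, in the IAO basis and the charges are IAO charges, at B3LYP-D3(BJ)/def2-SVP. The transition state is central in both paths. Take the chair path to its saddle point: C1-C6 at the chair transition state, 2.02 Å, and C8-C5, 2.02 Å, are about the same. The boat path has its own pair: C1-C6 at the boat transition state, 2.14 Å, and C8-C5, 2.13 Å, are about the same. Across the two shapes, for the bond that forms, C1-C6 at the chair transition state, 2.02 Å, is shorter than that bond at the boat transition state, 2.14 Å. For the bond that breaks, C8-C5 at the chair transition state, 2.02 Å, is shorter than that bond at the boat transition state, 2.13 Å. Now the atoms at the ends of those two bonds: the two paths are about the same in the charge on C1, the charge on C8, the charge on C5 and the charge on C6, all at the transition state.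

Does the C1-C6 distance at the transition state go along with the barrier here?

In this pair the lower barrier in electronic energy above the reactant at its lowest located minimum at ωB97M-V/def2-TZVP//B3LYP-D3(BJ)/def2-SVP in the gas phase goes with the shorter C1-C6 distance at the transition state.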